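In `C[NH:7][C:3](N)(N)[CH2:1][OH:4]>>C[NH:7][CH2:1][C:3](N)(N)[OH:4]`, the bonds C1-N7 and C3-O4 have to form, and C1-O4 and C3-N7 have to break. What changes in this step is this: a carbon-nitrogen bond forms, a carbon-oxygen bond forms, a carbon-nitrogen bond breaks and a carbon-oxygen bond breaks; the class of this step holds steps that start from one molecule, taken from two public data sets and computed anew, that share one pattern of such changes with it. For the class it counts which bonds change and which of them share an atom, nothing else in the molecule; no member has more than 10 non-hydrogen atoms.

What does the reactant hold at the reacting atoms? `C[NH:7][C:3](N)(N)[CH2:1][OH:4]` is an open chain, uncharged as drawn, in which C1 and C3 are joined to each other. C3 carries three nitrogens: two amino groups and N7, which bears a methyl group and one hydrogen. C1 is a methylene carbon, and its one heteroatom is O4, the oxygen of a hydroxyl group.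

How are the reacting atoms linked at the saddle point? C1, N7, C3 and O4 form a ring of four atoms there, in which N7 and O4 each stand between the two carbons.

What is new in the product? `C[NH:7][CH2:1][C:3](N)(N)[OH:4]` has the new bonds C1-N7 and C3-O4. C1 now bears the methylamino group, and C3 now bears a hydroxyl group and two amino groups.

Gas phase, electronic energies, barriers from the minimum at the reactant end of the path; the geometries come from B3LYP-D3(BJ)/def2-SVP. This step's barrier is 78.5 kcal/mol at B3LYP-D3(BJ)/def2-SVP and 81.3 kcal/mol at ωB97M-V/def2-TZVP: it moves by +2.8 kcal/mol. Over 107 steps of the class, computed alike, that change has a median of +1.4 kcal/mol; its middle eight tenths run from -1.9 kcal/mol to +6.9 kcal/mol: this step lies inside that span. Here the allowance outweighs the class's median move, +1.4 kcal/mol; take the barrier at B3LYP-D3(BJ)/def2-SVP of a next step computed alike and add the median of its class; the barrier at ωB97M-V/def2-TZVP should lie within 5.5 kcal/mol of that: in the class itself that held for eight of ten or more of the steps. Taken as it is, this step's barrier at B3LYP-D3(BJ)/def2-SVP misses the one at ωB97M-V/def2-TZVP by 2.8 kcal/mol; the sum with the median, 79.9 kcal/mol, is 1.4 kcal/mol off, within the allowance. This step is itself among the 107 steps counted.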